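The bonds to make and break come straight from the drawing: `[CH3:8][OH:6].C/[N:5]=[CH:1]/CCC#N>>[CH2:8]=[O:6].C[NH:5][CH2:1]CCC#N`. The step drawn here, read from left to right, is an uncatalysed transfer of two hydrogens from an alcohol to an imine. H8-C1 and H6-N5 are the two new bonds on the product side, and H8-C8 and O6-H6 are the two that are gone. On the left stands methanol, `[CH3:8][OH:6]`, in which C8 carries H8 and two further hydrogens, and O6 carries H6. Beside it stands the imine `C/[N:5]=[CH:1]/CCC#N`, with a methyl group on N5; C1 carries one hydrogen and a chain of two methylene groups that ends in a cyano group. On the right stands formaldehyde, `[CH2:8]=[O:6]`, in which C8-O6 rises to a double bond. Its partner is the amine `C[NH:5][CH2:1]CCC#N`, in which C1-N5 drops to a single bond. N5 there carries the former H6 and the methyl group, and C1 has become a methylene carbon that carries the former H8.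

One set of geometries, optimised at B3LYP-D3(BJ)/def2-SVP, serves both levels; the comparison is of electronic energies in the gas phase; by reaction energy is meant the difference between the separate, relaxed molecules of the two sides. For this step the calculation gives a reaction energy of -1.1 kcal/mol at B3LYP-D3(BJ)/def2-SVP and of 1.0 kcal/mol at B3LYP-D3(BJ)/def2-TZVP: a shift of +2.1 kcal/mol; the two levels give the reaction energy opposite signs. For this class (168 counted steps), shifts run from +1.2 kcal/mol to +3.2 kcal/mol in eight cases of ten, with a median of +2.1 kcal/mol; this step, one of those counted, lies inside that span. Given a further step of the class, the class's rule gives that step's reaction energy at B3LYP-D3(BJ)/def2-TZVP as the one at B3LYP-D3(BJ)/def2-SVP plus 2.1 kcal/mol; 1.1 kcal/mol is the margin (how far that span reaches from its median); the margin tells how well the one level can stand in for the other in this class, not how accurate either is. Worked on this step, -1.1 kcal/mol plus 2.1 kcal/mol makes 1.0 kcal/mol: the value at B3LYP-D3(BJ)/def2-TZVP, to the tenth.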